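The ring of reacting atoms at the saddle point of `Br[C:6](=[CH2:8])[CH:1]=[O:2].C1C[CH:3]=[CH:5]O1>>Br[C:6]1=[CH:1][O:2][C@@H:3]2CCO[C@@H:5]2[CH2:8]1` has six members: C8, C6, C1, O2, C3 and C5. The transition state is endo.

Which partner brings which atoms? `[CH2:8]=[C:6](Br)[CH:1]=[O:2]` brings four of them in a chain. O2 is double-bonded to C1, C1 is single-bonded to C6, and C6, which carries the bromine, is double-bonded to the methylene end C8. `[CH:3]1=[CH:5]OCC1` brings the other two, C3 and C5, the carbons of its one carbon-carbon double bond. Inside that five-membered ring, C5 is attached to the ring oxygen and C3 to a methylene group.

How do the ends of the chain meet the two carbons? C8 goes to C5 and O2 goes to C3, and this pairing closes the ring. C8-C5 forms, and O2-C3 forms: these are the two new bonds.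

What becomes of the four bonds already present along the ring? C8-C6 drops to a single bond, C1-O2 drops to a single bond, and C5-C3 drops to a single bond. C6-C1, single in the chain, rises to a double bond. Each of the six links around the ring changes in the same step.

What does the product look like? `Br[C:6]1=[CH:1][O:2][C@@H:3]2CCO[C@@H:5]2[CH2:8]1` holds a new six-membered ring of O2, C1, C6, C8, C5 and C3, fused along C3-C5 to the five-membered ring of the cyclic partner. The bromine stays on C6, and C1 keeps its one hydrogen. O2 now links C1 to C3, and C8 has become a ring methylene between C6 and C5. C3 and C5 each keep one hydrogen and are drawn as stereocentres. Every atom of both partners stays in this one molecule.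

How high is the barrier of this step?

No structure was relaxed in a solvent: each number there rests on single points at the gas-phase geometries and is set against the gas phase; energies are electronic, at B3LYP-D3(BJ)/def2-SVP, the barrier counted from the complex of the two partners; 0.5 kcal/mol or less counts as about the same. The calculation finds a barrier of 25.2 kcal/mol in the gas phase for this step. In acetonitrile the conductor-like model lowers the barrier by 1.7 kcal/mol and SMD lowers it by 1.9 kcal/mol. In toluene the conductor-like model lowers the barrier by 0.9 kcal/mol and SMD lowers it by 0.9 kcal/mol. Of the two solvents in the conductor-like model, acetonitrile gives the lower barrier, by 0.8 kcal/mol.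

By charge is meant the IAO charge. The labelled atoms are C8, C6, C1, O2, C3 and C5 as drawn: at them C8-C5 and O2-C3 form, C6-C1 rises to a double bond, and C8-C6, C1-O2 and C5-C3 drop to single bonds. The labelled atoms bear 0.21 e less charge, whatever its sign, at the transition state than at the reactant end of the path. Take 100 steps computed alike whose labelled atoms bear over 0.10 e less charge, signs aside, at the transition state: acetonitrile in the conductor-like model lowers the barrier in 31 of them, leaves it about the same in 36 and raises it in 33; this step is among the 31 with the lower barrier; in SMD acetonitrile lowers this step's barrier.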